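`C/C(N)=[CH:8]\[C:2](=[C:7](N)N)[NH2:5]`

Start with the bonds at stake, C7-C8 and C2-C8, and look at the step as drawn: `C/C(N)=[CH:8]\[C:2](=[C:7](N)N)[NH2:5]>>C/C(N)=[CH:8]\[C:7](N)(N)[C-:2]=[NH2+:5]`. What has to happen? C7-C8 forms and C2-C8 breaks in the same step, so C8 leaves C2 and ends up on C7. Two further bonds change on the way. C2-N5 rises to a double bond, and C7-C2 drops to a single bond. What about the charges as drawn? The reactant carries none, while the product has a formal negative charge on C2 and a formal positive charge on N5.

Where do the structures come from? The saddle point and the minima on both sides were optimised at B3LYP-D3(BJ)/def2-SVP in the gas phase. At the saddle point, three of the four labelled atoms form a ring, and a bond that changes lies outside it. You will meet two other levels, M06-2X/def2-TZVP and ωB97M-V/def2-TZVP, and each of them is a single point on those geometries. So two questions are open. How high is the barrier at each level? And how far does the number differ from level to level?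

First, fix the convention: barriers are counted from the minimum at the reactant end of the path; unless something else is named they are given in electronic energy, in the gas phase, at B3LYP-D3(BJ)/def2-SVP. For the level of the geometry, the calculation gives a 64.9 kcal/mol barrier in electronic energy above the minimum at the reactant end of the path at B3LYP-D3(BJ)/def2-SVP in the gas phase. Now take the first single point. Here you have a 64.1 kcal/mol barrier in electronic energy above the minimum at the reactant end of the path at M06-2X/def2-TZVP//B3LYP-D3(BJ)/def2-SVP in the gas phase. And the second single point? It gives a 63.7 kcal/mol barrier in electronic energy above the minimum at the reactant end of the path at ωB97M-V/def2-TZVP//B3LYP-D3(BJ)/def2-SVP in the gas phase.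

Now turn to the far end of the path. How does the product minimum stand against the reactant minimum? You start with a 41.4 kcal/mol reaction energy in electronic energy between the minima at the two ends of the path at B3LYP-D3(BJ)/def2-SVP in the gas phase. Next comes a 40.6 kcal/mol reaction energy in electronic energy between the minima at the two ends of the path at M06-2X/def2-TZVP//B3LYP-D3(BJ)/def2-SVP in the gas phase. The last entry is a 37.5 kcal/mol reaction energy in electronic energy between the minima at the two ends of the path at ωB97M-V/def2-TZVP//B3LYP-D3(BJ)/def2-SVP in the gas phase.

Back to the barrier, then, and set each single point against the level of the geometry. Take them in the order you have just used. In electronic energy in the gas phase, the change from B3LYP-D3(BJ)/def2-SVP to M06-2X/def2-TZVP//B3LYP-D3(BJ)/def2-SVP moves the barrier, counted from the minimum at the reactant end of the path, by 0.8 kcal/mol, which counts as about the same. As for the second single point, in electronic energy in the gas phase, the change from B3LYP-D3(BJ)/def2-SVP to ωB97M-V/def2-TZVP//B3LYP-D3(BJ)/def2-SVP lowers the barrier, counted from the minimum at the reactant end of the path, by 1.1 kcal/mol.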